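`c1ccc([C@@H:7]2[CH:6]=[CH:1][S:9]2)cc1`

Which of S9-C7, S9-C1, C6-C7 and C1-C6 have to be broken or remade in `c1ccc([C@@H:7]2[CH:6]=[CH:1][S:9]2)cc1>>c1ccc(/[CH:7]=[CH:6]/[CH:1]=[S:9])cc1`?

As drawn, from left to right, this step is a four-electron ring opening of a 2H-thiete.

What does the reactant hold? Its four-membered ring runs S9, C7, C6, C1 and back to S9, with a double bond between C6 and C1. C7 is the saturated ring carbon and a stereocentre, bearing the phenyl group and one hydrogen. C6 and C1 bear one hydrogen each, and S9 carries its two ring bonds and nothing further.

What does the product hold? It is an open chain in the sequence C7, C6, C1, S9, with the phenyl group on C7 at one end and sulfur at the other. It has no stereocentre.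

Which bonds change? S9-C7 breaks, and that is the one bond lost. C1-C6 drops to a single bond. C6-C7 rises to a double bond, drawn trans, with the phenyl group and C1 on opposite sides of it. S9-C1 rises to a double bond, and S9 ends the chain as a terminal sulfur on C1.

Barriers are heights above the reactant at its lowest located minimum; the level is B3LYP-D3(BJ)/def2-SVP throughout, and the kind of energy is electronic; every structure stays as optimised in the gas phase; a solvent model changes the energy alone. For this step the calculation gives a barrier of 14.3 kcal/mol in the gas phase and of 13.5 kcal/mol in a conductor-like polarizable continuum model of toluene, and the shift is -0.8 kcal/mol. Among the steps counted for the class, 106 in all, the median shift of the barrier is -0.6 kcal/mol; eight of ten lie between -1.1 kcal/mol and -0.1 kcal/mol; this step is one of the counted; it lies within that span. When a further step of the class is taken up, the barrier in the gas phase less 0.6 kcal/mol serves as the estimate of the one in the conductor-like model of toluene, the margin being 0.5 kcal/mol, the farthest that the span runs from its median; the margin takes up the spread of the shift: how near a continuum model comes to a real solvent is another matter; more than half of the median shift is margin here (0.5 kcal/mol of 0.6 kcal/mol): the direction carries to a further step, the size much less so. With this step's own numbers the rule reads 14.3 kcal/mol less 0.6 kcal/mol, or 13.7 kcal/mol; the barrier computed in the conductor-like model of toluene is 13.5 kcal/mol; the gap, 0.2 kcal/mol, lies inside the margin; with nothing taken off the gap would be 0.8 kcal/mol. B3LYP-D3(BJ)/def2-SVP puts this step's gas-phase barrier too low: on the same geometries ωB97M-V/def2-TZVP gives 21.9 kcal/mol.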